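Start at the reactant end of the path, with two small molecules on the page and every bond still as drawn on the left: `CC(=O)/[CH:8]=[N+:1](/C)[O-:3].CCOC[C:2]#[CH:5]>>CCOC[C:2]1=[CH:5][C@@H:8](C(C)=O)[N:1](C)[O:3]1`. As drawn, from left to right, this step is a 1,3-dipolar cycloaddition of a nitrone to an alkyne.

Take the left side one molecule at a time. In the nitrone, C8 carries one hydrogen and an acetyl group, and it is double-bonded to N1. N1 carries a methyl group and a formal positive charge, and it is bonded to O3, which carries a formal negative charge. The alkyne is terminal: C5 carries the hydrogen, C2 carries the ethoxymethyl group, and the two are joined by a triple bond.

Now read across the arrow. Two bonds form: C8-C5 and O3-C2. So the alkyne carbon with the hydrogen ends up on the carbon with the acetyl group, and the alkyne carbon with the ethoxymethyl group ends up on oxygen. C8-N1 drops to a single bond, and C5-C2 goes from triple to double. N1 and O3 stay joined, and the formal charges are gone from the drawn product. That product has a five-membered ring with nitrogen and oxygen side by side. C8 is a stereocentre in the product as drawn.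

What I want from the calculation is a map of that change, read from left to right. Two ground rules go with the map: unless something else is named, an energy here is an electronic energy at B3LYP-D3(BJ)/def2-SVP in the gas phase and a barrier is counted from the complex of the two partners. For the bonds, charges are IAO charges and bond orders are Wiberg bond orders in the IAO basis. Along the path the bonds change in one stage.

The atoms to watch are C8 and C5 on one side, O3 and C2 on the other. In the calculation, 1% of the way along the stretch of the path in which the bonds change, the electronic energy at B3LYP-D3(BJ)/def2-SVP in the gas phase lies 5.6 kcal/mol above the complex of the two partners; C8-C5 measures 2.62 Å (bond order 0.06), O3-C2 measures 2.49 Å (0.06).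

Where does the transition state lie? The transition state lies at 40% of the stretch of the path in which the bonds change. How high does it stand? The calculation gives a barrier of 13.4 kcal/mol in electronic energy above the complex of the two partners at B3LYP-D3(BJ)/def2-SVP in the gas phase. Beside that stands a barrier of 15.5 kcal/mol in electronic energy above the complex of the two partners at ωB97M-V/def2-TZVP//B3LYP-D3(BJ)/def2-SVP in the gas phase.

How far have the two forming bonds come at that point? At the transition state the two forming bonds stand, on average, at 32% of their change in bond order; under 40% counts as early and over 60% as late, so it is early; the per cent of the stretch measures something else, the place on the way.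

Now look again at C8-C5 and O3-C2. 40% of the way along the stretch of the path in which the bonds change, the electronic energy at B3LYP-D3(BJ)/def2-SVP in the gas phase lies 13.4 kcal/mol above the complex of the two partners; C8-C5 measures 2.15 Å (bond order 0.35), O3-C2 measures 2.12 Å (0.30).

The point at 40% of that stretch is not the path's end: its energy stands 55.6 kcal/mol above the minimum at the product end of the path. The step has a reaction energy of -42.2 kcal/mol in electronic energy between the minima at the two ends of the path at B3LYP-D3(BJ)/def2-SVP in the gas phase.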